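Start at the reactant end of the path, before any bond has started to change, with the reaction as drawn: `CC[C:9](/[CH:5]=[CH:2]\[CH:3]=[CH:6]\C)=[C:7]=O>>CC[C:9]1=[CH:5][CH:2]=[CH:3][C@@H:6](C)[C:7]1=O`. As drawn, from left to right, this step is a six-electron ring closure of a dienylketene to a cyclohexa-2,4-dienone.

On the left stands `C/[CH:6]=[CH:3]/[CH:2]=[CH:5]\[C:9](=[C:7]=O)CC`, an open chain with no ring anywhere. C9 is the hub of this molecule: it carries an ethyl group, it is double-bonded to C7, and it is singly bonded to C5. C7 is the carbonyl carbon of the ketene unit, with a double bond to oxygen on its other side and no hydrogen. From C5 the chain runs on as a diene: C5 is double-bonded to C2, C2 is singly bonded to C3, and C3 is double-bonded to C6. C5, C2 and C3 each bear one hydrogen and no other group. C6, at the end of the diene, bears one hydrogen and a methyl group.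

On the right stands `CC[C:9]1=[CH:5][CH:2]=[CH:3][C@@H:6](C)[C:7]1=O`, which has a ring of six carbon atoms with a ketone in it. Walking round that ring from C7, one meets C9, C5, C2, C3 and C6, and then C7 again. C9 still carries the ethyl group and now has a ring double bond to C5, while C2 and C3 share the other ring double bond. C6 is now a saturated ring carbon, holding its hydrogen and its methyl group, and it is a stereocentre, drawn with one configuration.

Between the two ends, one bond forms and none breaks: C7-C6 forms and closes the ring. The double bonds shift along the chain with it. C9-C5 rises to a double bond, and so does C2-C3. C7-C9 drops to a single bond, as do C5-C2 and C3-C6. No hydrogen changes its carbon, and the carbon-oxygen double bond is drawn alike on both sides.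

Now the groups at the two atoms that join. C7 bears its oxygen and has C9 as its one carbon neighbour in the reactant. C6 bears the methyl group and a hydrogen, and its neighbour C3 bears a hydrogen alone. On C9, next to C7, sits the ethyl group, which stays on the ring double bond beside the carbonyl in the product.

Energies are electronic, at B3LYP-D3(BJ)/def2-SVP in the gas phase, counted from the minimum at the reactant end of the path; how far a bond has come means the share made of its change in Wiberg bond order between the path's two ends. The step has a barrier of 5.1 kcal/mol and a reaction energy of -31.0 kcal/mol. The saddle point has C7-C6 at 2.24 Å (bond order 0.26). At the saddle point the forming bond has come 25% of its way; its class, 176 steps computed alike, has a median of 26%, with eight of ten from 24% to 29%: this step lies at the lower edge of that span, within a point of its end. Of these steps the half with a reaction energy of -29.4 kcal/mol or under has its saddle points at a median of 25%, the other half at 28%: in this class the bonds have come less far at the saddle points of the more downhill steps; this step is of the more downhill half. Its class beside two others computed alike, in the order of their median reaction energies; each gives that median and the median of how far the bonds have come at the saddle points: a ring closure of an N-imidoyl nitrile imine to a 4H-1,2,4-triazole, 39 steps: -50.8 kcal/mol, 11%; this step's class, 176 steps: -29.4 kcal/mol, 26%; a [1,7]-sigmatropic hydrogen shift, 381 steps: -0.7 kcal/mol, 50%. A next step of this step's class has 3 points to allow for around the class's median: eight of ten or more of its steps keep within that; less far the more downhill that next step is.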